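`[O:9]=[CH2:6].[H]/N=[CH:3]\[NH2:1]`

Both members start from a carbonyl carbon, C6, doubly bonded to O9, and from the partner `[H]/N=[CH:3]\[NH2:1]`, which carries H3 on its central carbon C3 and H1 on N1. The one difference is the group on C6: a hydrogen in `[CH2:6]=[O:9]`, a methyl group in `C[CH:6]=[O:9]`. In the step H3 passes from C3 to C6 and H1 passes from N1 to O9. C6-H3 and O9-H1 form, H3-C3 and H1-N1 break, C6-O9 drops to a single bond and N1-C3 rises to a double bond. The products are `[CH3:6][OH:9]` in the hydrogen member and `C[CH2:6][OH:9]` in the methyl member, each beside `N=[C:3]=[NH:1]`. At the transition state the reacting atoms form a ring of six atoms in each member. The varied group sits on C6, an atom that gains a bond to the former H3 in the step.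

The forecaster reasoned that a more electrophilic and more exposed carbonyl carbon would accept the hydride more readily. The forecaster expected a methyl group to lower the electrophilicity of C6 by donating electron density. It reasoned that the methyl group would also stabilise the carbonyl group of the reactant relative to the alcohol. A methyl group beside the receiving carbon would also have to be accommodated in the cyclic arrangement. The forecaster concluded that all three effects would point the same way and that the hydrogen member should have the lower barrier. The forecaster also guessed a definite gap between the two barriers.

The level is ωB97M-V/def2-TZVP//B3LYP-D3(BJ)/def2-SVP in the gas phase and the energies are given in electronic energy, unless something else is named; a barrier is counted from the complex of the two partners. The blind forecast that the hydrogen member would have the lower barrier holds: the barrier in electronic energy above the complex of the two partners at ωB97M-V/def2-TZVP//B3LYP-D3(BJ)/def2-SVP in the gas phase for the methyl member, 52.3 kcal/mol, is higher than that for the hydrogen member, 48.2 kcal/mol. On the size of the difference, the blind forecast of 3.0 kcal/mol for the gap by which the hydrogen member would lie below the other, both barriers taken in electronic energy above the complex of the two partners at ωB97M-V/def2-TZVP//B3LYP-D3(BJ)/def2-SVP in the gas phase, came out 1.1 kcal/mol too small, which counts as a hit. In the calculation, the barrier in electronic energy above the complex of the two partners at ωB97M-V/def2-TZVP//B3LYP-D3(BJ)/def2-SVP in the gas phase of the methyl member lies 4.1 kcal/mol above that of the hydrogen member.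

What do the two transition states look like? By bond order is meant the Wiberg bond order in the IAO basis, at B3LYP-D3(BJ)/def2-SVP. The group that was changed stands on C6. The bonds to ask about next are C6-H3 and H3-C3, the two bonds that carry H3 between C3 and C6. For this pair of bonds, the two members are about the same in the C6-H3 distance, the H3-C3 distance, the share of its change in bond order that C6-H3 has made and the share of its change in bond order that H3-C3 has made, all at the transition state. Within each member the two bonds to H3 can be set against each other. H3-C3 and C6-H3 are about equally far along at the transition state of the hydrogen member, and H3-C3 and C6-H3 are about equally far along at the transition state of the methyl member.

The second atom in transit is H1, bound to O9 in the product and to N1 in the reactant. At O9, O9-H1 at the transition state of the methyl member, 1.18 Å, is shorter than that bond at the transition state of the hydrogen member, 1.22 Å. The share of the change in bond order at this bond comes next: the share of its change in bond order that O9-H1 has made at the transition state of the methyl member, 53%, is larger than that at the transition state of the hydrogen member, 47%. Turning to the bond that H1 leaves, H1-N1 at the transition state of the hydrogen member, 1.24 Å, is shorter than N1-H1 at the transition state of the methyl member, 1.29 Å. For its bond order, the share of its change in bond order that H1-N1 has made at the transition state of the hydrogen member, 46%, is smaller than the share of its change in bond order that N1-H1 has made at the transition state of the methyl member, 53%. Within the hydrogen member, O9-H1 and H1-N1 are about equally far along at the transition state of the hydrogen member. The methyl member allows the comparison across both transfers: at the transition state of the methyl member, H3-C3 and O9-H1 are about equally far along, and H3-C3 and N1-H1 are about equally far along at the transition state of the methyl member. At the transition state of the methyl member, N1-H1 and O9-H1 are about equally far along.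

As for the position of the saddle point on the path, the transition state is central in both members. Where the step ends is the remaining question. The reaction energy in electronic energy between the minima at the two ends of the path at ωB97M-V/def2-TZVP//B3LYP-D3(BJ)/def2-SVP in the gas phase for the hydrogen member, 0.4 kcal/mol, is lower than that for the methyl member, 7.2 kcal/mol. Two further values of the barrier close the account. The hydrogen member has a 41.7 kcal/mol barrier in electronic energy above the complex of the two partners at B3LYP-D3(BJ)/def2-SVP in the gas phase for the hydrogen member. The methyl member has a 46.6 kcal/mol barrier in electronic energy above the complex of the two partners at B3LYP-D3(BJ)/def2-SVP in the gas phase for the methyl member.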